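B: What does the saddle point of this step look like, and how high does it stand?

A: Start from the drawing: `O=[N+]([O-])c1cccc([N+:7]([CH-:2][CH:6]=[CH2:9])=[CH2:3])c1>>O=[N+]([O-])c1cccc([N:7]2[CH:2]=[CH:6][CH2:9][CH2:3]2)c1`.

As drawn, from left to right, this step is a 1,5-electrocyclisation of a C-vinyl azomethine ylide.

B: What sits on the reacting atoms?

A: N7 carries a formal positive charge and three substituents: the aryl ring with its nitro group, the methylene end C3 through a double bond, and C2 through a single bond. C2 carries the formal negative charge and the vinyl group made of C6 and C9. C9 is the terminal methylene carbon of that vinyl group.

B: And the right side of the drawing?

A: Both formal charges are gone. C3-C9 forms, so a ring closes. N7-C3 drops to a single bond, C6-C9 drops to a single bond, and C2-C6 rises to a double bond. The product holds a five-membered ring with the aryl group on its nitrogen.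

B: Then the open questions are clear. How far apart are C3 and C9 at the crossing, and how far has the new bond come?

A: Bond orders are Wiberg bond orders in the IAO basis and charges are IAO charges, at B3LYP-D3(BJ)/def2-SVP. The optimised structure has C3-C9 at 2.51 Å at the transition state, set against C3-C9 at 1.55 Å at the product end of the path. The saddle point shows C3-C9 with a bond order of 0.43 at the transition state, and C3-C9 has made 31% of its change in bond order.

B: What about the bonds of the chain and the nitrogen?

A: At the saddle point we have C2-C6 with a bond order of 1.49, N7-C3 with a bond order of 1.25 and C6-C9 with a bond order of 1.47.

B: What happens to the charge on the two atoms that meet?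

A: For the methylene end on nitrogen, the calculation has -0.33 e on C3 at the reactant end of the path and -0.28 e on C3 at the transition state. The vinyl terminus shows -0.34 e on C9 at the reactant end of the path and -0.33 e on C9 at the transition state.

B: Where does the crossing lie between the two ends of the path?

A: The saddle point is early.

B: Is there a stop on the way?

A: The path runs in one stage.

B: Now the height, please.

A: For the energies, the level is ωB97M-V/def2-TZVP//B3LYP-D3(BJ)/def2-SVP in the gas phase and the energies are given in electronic energy, unless something else is named; a barrier is counted from the reactant at its lowest located minimum. The climb comes out as a barrier of 7.0 kcal/mol in electronic energy above the reactant at its lowest located minimum at ωB97M-V/def2-TZVP//B3LYP-D3(BJ)/def2-SVP in the gas phase.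

B: And where does the step end?

A: The calculation ends it with a reaction energy of -51.2 kcal/mol in electronic energy between the separate, relaxed molecules of the two sides at ωB97M-V/def2-TZVP//B3LYP-D3(BJ)/def2-SVP in the gas phase.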